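`Br[C:4]([CH:1]=[CH2:2])=[CH2:3].FC(F)(F)[CH:9]=[O:7]>>FC(F)(F)[C@@H:9]1[CH2:3][C:4](Br)=[CH:1][CH2:2][O:7]1`

`Br[C:4]([CH:1]=[CH2:2])=[CH2:3].C[CH:9]=[O:7]>>C[C@H:9]1[CH2:3][C:4](Br)=[CH:1][CH2:2][O:7]1`

Taken from left to right as drawn, the one reaction is a hetero-Diels-Alder reaction of a diene with a heterodienophile and so is the other.

Single change between the two: the group on C9, trifluoromethyl in the trifluoromethyl member, methyl in the methyl member. Left-hand side, for each: two separate molecules. One is the same brominated diene, the carbon chain C3, C4, C1, C2 with double bonds at C3-C4 and C1-C2 and bromine on C4. The other is an aldehyde with its carbonyl between C9 and O7, C9 also holding one hydrogen and the varied group. Right-hand side, for each: one molecule, a six-membered ring running C9, C3, C4, C1, C2, O7 and back to C9. New in it are two bonds: C3-C9 forms and C2-O7 forms. No bond between two atoms is gone outright. C3-C4 drops to a single bond, C1-C2 drops to a single bond, C9-O7 drops to a single bond, and C4-C1 rises to a double bond. Now the varied group. On the left-hand side it stands directly on C9, the carbonyl carbon, an atom whose bonds change. On the right-hand side it stands on that same atom, now a ring carbon bonded to C3 and O7.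

The level B3LYP-D3(BJ)/def2-SVP and the gas phase are common to the four reaction energies; which member has the lower, that is the more negative, reaction energy is said only for differences above 1.0 kcal/mol; either member's reaction energy is a difference between the separate, relaxed molecules of the two sides: right-hand side less left-hand side; structures are not part of the comparison: reactants and products are those of B3LYP-D3(BJ)/def2-SVP, and so are the harmonic frequencies; the conditions behind a free energy are an ideal gas at 1 atm for each molecule, and 298.15 K; a product that is one molecule has less free motion than the two reactants had, and only the free energy counts that loss of entropy.

The trifluoromethyl member's reaction energy in electronic energy amounts to -36.6 kcal/mol, the methyl member's to -28.2 kcal/mol, so that the trifluoromethyl member lies 8.4 kcal/mol lower.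

In free energy the trifluoromethyl member shows a reaction energy of -17.3 kcal/mol, the methyl member one of -9.0 kcal/mol; the difference comes to 8.3 kcal/mol, and the lower value belongs to the trifluoromethyl member.

The methyl member's reaction energy less the trifluoromethyl member's equals the energy of an exchange on paper, in which the methyl member's reaction runs forwards and the trifluoromethyl member's backwards.

On going from electronic energy to free energy the reaction energy of the trifluoromethyl member shifts by +19.3 kcal/mol, the one of the methyl member by +19.2 kcal/mol: the difference goes from +8.4 kcal/mol to +8.3 kcal/mol, a change of 0.1 kcal/mol.

Within the class (479 counted pairs from 470 reactions), by size, reaction energies shift by 18.9 kcal/mol in the median and differences change by 0.3 kcal/mol; eight in ten differences change by no more than 0.7 kcal/mol; ranking is possible in electronic energy for 337 pairs: in free energy the ranking comes out the same in 317, opposite in none, too close to call in 20; this pair is part of that count.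

For a pair of the class that was not counted, carry the difference in electronic energy over unchanged; eight times out of ten the difference in free energy lies within 0.7 kcal/mol of that; the ranking is kept in 317 of 337 ranked pairs; single reaction energies are shifted at least twice as much, 18.9 kcal/mol against 0.3 kcal/mol in the median; agreement between the two settings is counted; the accuracy of the harmonic treatment is a separate matter.

The rule, applied to this pair, misses by 0.1 kcal/mol, within the 0.7 kcal/mol allowed; and the trifluoromethyl member keeps the lower reaction energy from electronic energy to free energy.

How often such an estimate holds was counted on some computed cases of the class; for further cases it may hold less often.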